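Look at the step as drawn: `CC[C:4](=[O:8])[Si:2](C)(C)C>>CC[C:4][O:8][Si:2](C)(C)C`. On C4 you find an ethyl group, a double bond to O8 and the silicon atom Si2, and Si2 carries three methyl groups besides C4. As drawn, from left to right, this step is a 1,2-shift of silicon from carbon to oxygen in an acylsilane.

What is the reactant, atom by atom? It is a neutral molecule with no ring. The carbonyl carbon C4 stands between the ethyl group and silicon, and O8 is a terminal oxygen with C4 as its one neighbour. Silicon has four neighbours, all of them carbon: C4 and the three methyl carbons.

Which bonds have to change? Put the two sides next to each other and you can read them off. Si2-C4 breaks. Si2-O8 forms. C4-O8 drops to a single bond. And what stays as it is? The ethyl group stays on C4, and the three methyl groups stay on Si2. No hydrogen changes place, so both sides hold the same atoms, and the product is an isomer of the reactant.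

What is new in the product, then? You now have a silicon-oxygen bond, and O8 stands as a bridge between C4 and Si2. Silicon again has four neighbours, with O8 in the place of C4. C4 bears two neighbours, the ethyl group and O8, and those two are all it bears as drawn: it is a carbene carbon, with the trimethylsilyl group on the oxygen beside it.

Gas phase, electronic energies, barriers from the reactant at its lowest located minimum; the geometries come from B3LYP-D3(BJ)/def2-SVP. This step's barrier is 37.8 kcal/mol at B3LYP-D3(BJ)/def2-SVP and 30.7 kcal/mol at ωB97M-V/def2-TZVP: it moves by -7.1 kcal/mol. Its class, 43 steps computed alike, has a median of -7.1 kcal/mol for that change, with eight of ten from -7.8 kcal/mol to -6.7 kcal/mol: this step lies inside that span. Add the class's median to a barrier at B3LYP-D3(BJ)/def2-SVP: in eight of ten or more of these steps the sum lay within 0.7 kcal/mol of the barrier at ωB97M-V/def2-TZVP; on a next step of the class allow for as much. For this step the sum is 30.7 kcal/mol and the barrier at ωB97M-V/def2-TZVP 30.7 kcal/mol: 0.0 kcal/mol apart, within the allowance; without the median added the miss is 7.1 kcal/mol; this step is itself among the 43 steps counted.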